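`CC(C)O[C:7]1=[CH:1][C@:4](C)([C:3](C)=O)[CH:2]=[CH:5]1`

On C4 of the reactant sit two groups, an acetyl group attached through its carbonyl carbon C3 and a methyl group, and an isopropoxy group sits on C7, which is joined to C4 through C1: `CC(C)O[C:7]1=[CH:1][C@:4](C)([C:3](C)=O)[CH:2]=[CH:5]1>>CC(C)O[C:7]1=[CH:5][C@@H:2]([C:3](C)=O)[C:4](C)=[CH:1]1`. As drawn, from left to right, this step is a [1,5]-sigmatropic shift of an acyl group around a cyclopentadiene ring.

The reactant has a ring of five carbons, running C4, C1, C7, C5, C2 and back to C4. C4 is its one saturated ring carbon, a quaternary stereocentre bonded to C1, C2, C3 and the methyl carbon. The two ring double bonds are C7-C1 and C2-C5, and the single bond C5-C7 joins them. C1, C2 and C5 each bear one hydrogen, and C7 bears the isopropoxy oxygen. C2, a ring neighbour of C4, is the atom that receives the acyl group.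

One bond forms and one breaks: C3-C2 forms and C3-C4 breaks. The acetyl group thus passes from C4 to C2, with C3 as its point of attachment on both sides of the reaction. The carbonyl oxygen and the acetyl methyl group keep their bonds to C3. The methyl group on C4 and the isopropoxy group on C7 stay where they are. Four ring bonds change their order. C4-C1 rises to a double bond, and so does C5-C7. C2-C5 drops to a single bond, and so does C7-C1. The five-membered ring stays intact throughout. New in the product is a saturated ring carbon at C2, a stereocentre bearing a hydrogen and the acetyl group, and C4 now bears its methyl group in a ring double bond.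

Counted from the reactant at its lowest located minimum: electronic energies, gas phase, geometries from B3LYP-D3(BJ)/def2-SVP throughout. Between B3LYP-D3(BJ)/def2-SVP and B3LYP-D3(BJ)/def2-TZVP this step's barrier moves by +0.4 kcal/mol: from 21.2 kcal/mol to 21.6 kcal/mol. That move has a median of +0.3 kcal/mol in its class (60 steps computed alike) and runs from -0.4 kcal/mol to +1.1 kcal/mol in eight of ten: this step lies inside that span. The class's median move, +0.3 kcal/mol, is small: what counts on a next step of this class computed alike is the allowance: the barrier at B3LYP-D3(BJ)/def2-SVP with the median added came within 0.8 kcal/mol of the barrier at B3LYP-D3(BJ)/def2-TZVP in eight of ten or more of these steps. Held against this step: the sum, 21.5 kcal/mol, lies 0.1 kcal/mol from the barrier at B3LYP-D3(BJ)/def2-TZVP, 21.6 kcal/mol: inside the allowance.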